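`N#Cc1cccc([C:7]#[N+:4][O-:8])c1.CO[C:3]#[CH:2]>>CO[c:3]1[c:7](-c2cccc(C#N)c2)[n:4][o:8][cH:2]1`

`CC(C)[C:7]#[N+:4][O-:8].CO[C:3]#[CH:2]>>CO[c:3]1[c:7](C(C)C)[n:4][o:8][cH:2]1`

The pair shown is made of two reactions of a single class: each time, from left to right as drawn, a 1,3-dipolar cycloaddition of a nitrile oxide to an alkyne.

The single change between the two reactions is the group bonded to C7: a benzene ring bearing a cyano group in the 3-cyanophenyl member, an isopropyl group in the isopropyl member. On the left-hand side of each member stand two separate molecules. One is the nitrile oxide, a chain of C7, N4 and O8 in which C7 and N4 share a triple bond, N4 bears a formal positive charge and O8 a formal negative charge. The other, the same molecule in both members, is the alkyne, with its triple bond between C3 and C2, a methoxy group on C3 and a hydrogen on C2. On the right-hand side of each member stands one molecule, built on a ring of five atoms: O8, C2, C3, C7 and N4. Two bonds form, C7-C3 and O8-C2, and these close the ring. C7-N4 and C3-C2, triple bonds on the left-hand side, are double bonds on the right-hand side, and the formal charges on N4 and O8 are gone. The changed group sits directly on C7, an atom whose bonds change: on the end carbon of the nitrile oxide at the left, on the ring carbon between N4 and C3 at the right. In the isopropyl member, the atom bonded to C7 is the central carbon of the group. In the 3-cyanophenyl member, it is a carbon of the benzene ring, and the cyano group lies further off, at the meta position of that ring.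

Only the medium changes; the reaction energies stay electronic and at B3LYP-D3(BJ)/def2-SVP; which member has the lower, that is the more negative, reaction energy is said only for differences above 1.0 kcal/mol; reactants and products keep their gas-phase structures, and the solvent model is applied to these in a single-point calculation; either member's reaction energy is a difference between the separate, relaxed molecules of the two sides: right-hand side less left-hand side.

In the gas phase the reaction energy of the 3-cyanophenyl member is -86.6 kcal/mol and that of the isopropyl member -85.3 kcal/mol: a difference of 1.3 kcal/mol, and the 3-cyanophenyl member lies lower.

The reaction energies in a conductor-like polarizable continuum model of acetonitrile are -83.9 kcal/mol (the 3-cyanophenyl member) and -82.6 kcal/mol (the isopropyl member): a difference of 1.3 kcal/mol, and the 3-cyanophenyl member lies lower.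

The isopropyl member's reaction energy less the 3-cyanophenyl member's equals the energy of an exchange on paper, in which the isopropyl member's reaction runs forwards and the 3-cyanophenyl member's backwards.

Putting the conductor-like model of acetonitrile in place of the gas phase shifts the 3-cyanophenyl member's reaction energy by +2.7 kcal/mol and the isopropyl member's by +2.7 kcal/mol: the difference stays at +1.3 kcal/mol, the same to the tenth.

In this class, where 245 pairs of 172 reactions are counted, the median sizes are 2.1 kcal/mol for the shift of a reaction energy and 0.4 kcal/mol for the change of a difference; in eight pairs out of ten the change stays at 0.9 kcal/mol or less; ranking is possible in the gas phase for 156 pairs: in the conductor-like model of acetonitrile the ranking comes out the same in 139, opposite in none, too close to call in 17; this pair is one of the pairs counted for the class.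

Given a further pair from this class, estimate the difference in the conductor-like model of acetonitrile by the one in the gas phase; eight times out of ten the two lie within 0.9 kcal/mol; the ranking is kept in 139 of 156 ranked pairs; a difference changes by 0.4 kcal/mol in the median, a reaction energy on its own shifts by 2.1 kcal/mol: at least twice as much; the accuracy of the continuum model is not what these counts test.

In this pair the difference is the same to the tenth at both settings, within the rule's 0.9 kcal/mol; in the gas phase as in the conductor-like model of acetonitrile, the lower reaction energy belongs to the 3-cyanophenyl member.

How often such an estimate holds was counted on some computed cases of the class; for further cases it may hold less often.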